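`Brc1ccc([C@H:4]([CH:1]=[CH2:6])[O:5][C:7]#[N:3])cc1`

Read from the structures as drawn, one carbon, C4, carries a para-bromophenyl ring, a hydrogen, a vinyl group and the oxygen of a cyanate group: `Brc1ccc([C@H:4]([CH:1]=[CH2:6])[O:5][C:7]#[N:3])cc1>>Brc1ccc(/[CH:4]=[CH:1]\[CH2:6][N:3]=[C:7]=[O:5])cc1`. The step drawn here, read from left to right, is a [3,3]-sigmatropic rearrangement of an allylic cyanate or thiocyanate to an isocyanate or isothiocyanate.

The reactant, `[CH2:6]=[CH:1][C@H:4]([O:5][C:7]#[N:3])c1ccc(Br)cc1`, is an allylic cyanate, and C4 is its stereocentre, drawn with one configuration. The vinyl group on C4 consists of C1, which bears one hydrogen, and the terminal methylene carbon C6, with a double bond between them. The cyanate group on C4 is the chain of O5, C7 and N3: O5 has single bonds to C4 and to C7, and C7 has a triple bond to the terminal nitrogen N3. The para-bromophenyl ring stays on C4 on both sides of the arrow, with the bromine opposite that attachment.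

Six atoms take part: C4, C1, C6, N3, C7 and O5. One bond forms and one breaks: N3-C6 forms between the terminal nitrogen and the methylene end, and O5-C4 breaks. In the cyanate group, C7-O5 rises to a double bond and N3-C7 drops to a double bond. In the allyl part, C4-C1 rises to a double bond and C1-C6 drops to a single bond. At the saddle point the six reacting atoms form a ring.

The product, `[O:5]=[C:7]=[N:3][CH2:6]/[CH:1]=[CH:4]\c1ccc(Br)cc1`, is an isocyanate: C6 is a methylene group bearing N3, C7 stands between N3 and O5 with a double bond to each, and C4 and C1 each bear one hydrogen across the new double bond, drawn cis, with the para-bromophenyl ring on C4 and C6 on C1.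

Counted from the reactant at its lowest located minimum; in this class one molecule passes through the saddle point; all at B3LYP-D3(BJ)/def2-SVP in the gas phase, the geometries and harmonic frequencies too. Added here is the change in zero-point energy, the energy that a molecule's vibrations keep even at absolute zero. A correction of -0.7 kcal/mol leads from 11.8 kcal/mol in electronic energy to 11.1 kcal/mol with zero-point energy. Over 168 counted reactions of the class: a median of -0.9 kcal/mol, -1.4 kcal/mol to -0.6 kcal/mol for four in five. For a further reaction of the class: its electronic barrier less 0.9 kcal/mol, margin 0.5 kcal/mol: enough in at least four of five counted reactions. Here: 11.8 kcal/mol less 0.9 kcal/mol leaves 10.9 kcal/mol, against 11.1 kcal/mol computed: 0.2 kcal/mol apart, inside the margin.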